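Start with the ring as drawn, and with what sits around the bond that is going to break. In the dimethoxymethyl member, `COC(OC)[C:3]1=[CH:2][CH:6]=[CH:5][S:7][C:1]1(C)C`, six atoms make up the ring: sulfur S7, then C1, C3, C2, C6 and C5, with C5 joined back to S7. C1 carries two methyl groups and has no hydrogen. S7 is bonded directly to C1, and C1 is bonded directly to C3, which carries the dimethoxymethyl group. Each of C2, C6 and C5 carries one hydrogen. The ring holds two double bonds, between C3 and C2 and between C6 and C5.

The other three members keep that skeleton and those labels. The 4-cyanophenyl member is `C[C:1]1(C)[S:7][CH:5]=[CH:6][CH:2]=[C:3]1c1ccc(C#N)cc1`, the hydrogen member is `C[C:1]1(C)[CH:3]=[CH:2][CH:6]=[CH:5][S:7]1`, and the phenoxy member is `C[C:1]1(C)[S:7][CH:5]=[CH:6][CH:2]=[C:3]1Oc1ccccc1`. Only the group on C3 changes. The two methyl groups on C1 stay in all four.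

Now the step itself, written out for the dimethoxymethyl member: `COC(OC)[C:3]1=[CH:2][CH:6]=[CH:5][S:7][C:1]1(C)C>>COC(OC)[C:3](/[CH:2]=[CH:6]\[CH:5]=[S:7])=[C:1](C)C`. One bond breaks, S7-C1, and the ring opens into a chain. The bonding along the chain then has to shift. S7-C5 rises to a double bond. C1-C3 rises to a double bond. C2-C6 rises to a double bond. C3-C2 drops to a single bond. C6-C5 drops to a single bond. One end of the open chain is a carbon-sulfur double bond, and the other end is a carbon-carbon double bond carrying the two methyl groups. The chain from the 4-cyanophenyl member, as an example, is `CC(C)=C(/C=C\C=S)c1ccc(C#N)cc1`.

Where does the varied group stand relative to all this? C3 is the direct neighbour of C1, the carbon that gives up sulfur, and C3 ends up in the new double bond to C1. The group therefore sits right beside the breaking bond in every member, one atom away from it. The members can be sorted by the atom that joins the group to C3. The dimethoxymethyl and 4-cyanophenyl groups are joined through carbon: in the first, a carbon that bears two oxygens, each capped by a methyl group; in the second, a carbon of a benzene ring with the cyano group on the opposite side of that ring. The phenoxy group is joined through oxygen, and that oxygen carries a plain benzene ring. The hydrogen member stands apart, with only a hydrogen on C3.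

So the open questions are plain ones. How high is the barrier to opening this ring? Do the two carbon-joined groups end up side by side? Where do the oxygen-joined group and the bare hydrogen come in?

What follows is electronic energy at ωB97M-V/def2-TZVP on geometries from B3LYP-D3(BJ)/def2-SVP in the gas phase wherever nothing else is named, with each barrier counted from the reactant at its lowest located minimum.

Take the 4-cyanophenyl and hydrogen members as a pair: the barrier in electronic energy above the reactant at its lowest located minimum at ωB97M-V/def2-TZVP//B3LYP-D3(BJ)/def2-SVP in the gas phase for the 4-cyanophenyl member, 30.7 kcal/mol, and that for the hydrogen member, 30.9 kcal/mol, are about the same. For the dimethoxymethyl member, the calculation has a barrier for the dimethoxymethyl member of 32.4 kcal/mol in electronic energy above the reactant at its lowest located minimum at ωB97M-V/def2-TZVP//B3LYP-D3(BJ)/def2-SVP in the gas phase. The phenoxy member comes in with a barrier for the phenoxy member of 31.9 kcal/mol in electronic energy above the reactant at its lowest located minimum at ωB97M-V/def2-TZVP//B3LYP-D3(BJ)/def2-SVP in the gas phase. Across the four members stands a range of 1.7 kcal/mol between the lowest and the highest value of the barrier in electronic energy above the reactant at its lowest located minimum at ωB97M-V/def2-TZVP//B3LYP-D3(BJ)/def2-SVP in the gas phase in the series. Beside it goes a range of 1.6 kcal/mol between the lowest and the highest value of the barrier in electronic energy above the reactant at its lowest located minimum at B3LYP-D3(BJ)/def2-SVP in the gas phase in the series.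

Which other quantity changes from member to member along with the barrier? Begin with the price of the whole ring opening, from ring to open chain.

In rising order of the reaction energy in electronic energy between the separate, relaxed molecules of the two sides at ωB97M-V/def2-TZVP//B3LYP-D3(BJ)/def2-SVP in the gas phase: the hydrogen member, 17.2 kcal/mol; the 4-cyanophenyl member, 19.4 kcal/mol, and the phenoxy member, 20.2 kcal/mol, about the same; the dimethoxymethyl member, 23.2 kcal/mol.

Next, the saddle point itself. For the questions that remain, by bond order is meant the Wiberg bond order in the IAO basis, by charge the IAO charge, at B3LYP-D3(BJ)/def2-SVP. How far has the ring opening come by the time the top of the barrier is reached? The transition state is late in all four members.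

What charge does sulfur carry at that point, as it parts from C1? The calculation has -0.08 e on S7 at the transition state of the dimethoxymethyl member, and beside it -0.05 e on S7 at the transition state of the 4-cyanophenyl member. The remaining pair shows -0.07 e on S7 at the transition state of the hydrogen member and -0.07 e on S7 at the transition state of the phenoxy member.

And the carbon at the other end of the breaking bond? Here the two carbon-joined groups give 0.13 e on C1 at the transition state of the dimethoxymethyl member and 0.12 e on C1 at the transition state of the 4-cyanophenyl member. The remaining pair completes the set with 0.13 e on C1 at the transition state of the hydrogen member and 0.10 e on C1 at the transition state of the phenoxy member.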